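I begin with the drawing: `c1(-c2cc3c(OCCO3)cc2)[c:8]([O-:2])nc(SCC(=O)Nc2ccc(cc2)F)nn1.[CH2:9](c1ccc(F)cc1)[Br:1]>>c1cc(F)ccc1NC(CSc1nnc([c:8]([O:2][CH2:9]c2ccc(cc2)F)n1)-c1cc2c(cc1)OCCO2)=O.[Br-:1]`.

The forecaster thought of a backside attack by O2 on C9 with bromide leaving. The drawing shows a substitution of halide by an aryloxide. I read the atoms myself next. O2 is bonded to C8 and bears the negative charge of the substrate. C9 is the methylene carbon of the fluorobenzyl bromide, and it bears Br1. O2-C9 forms. C9-Br1 breaks. That settles what I have to follow, so I go back to the forecast and take it whole before any number.

The forecaster reasoned that the charge of the anion would be spread over O2 and the ring. It thought this nucleophile should be much less reactive than a simple alkoxide. It judged the benzylic carbon to be a good site for the attack. The forecaster expected the attraction between charge and dipole to bring the electronic energy of the saddle point close to that of the separated partners. It reasoned that bringing two molecules together would cost free energy, and that this cost would set the barrier.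

On the geometry, the forecaster argued that a stabilised nucleophile would speak against a very early transition state. It reasoned that the benzylic centre would favour a loose one. The forecaster expected C9-Br1 to be stretched and O2-C9 to be long.

I have one barrier and two lengths to check. I take them one at a time.

Behind both geometries and energies stands a neural network potential, OrbMol v2. One convention for what comes: values are gas-phase free energy (low modes after Grimme, 298 K, 1 atm), measured from the isolated molecules, save where noted.

How high is this step? This step carries a barrier of 21.2 kcal/mol. The blind guess of 13.0 kcal/mol for the barrier was 8.2 kcal/mol too low. Next comes a reaction energy of 21.3 kcal/mol, between the isolated, relaxed molecules of the two sides. The path began from one starting conformer.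

Now I look at the saddle point itself. GFN2-xTB gave charges and Wiberg bond orders. For the angle at the attacked carbon, I find O2-C9-Br1 at 168° at the saddle point. The two drawn bonds show O2-C9 with a bond order of 0.42 at the saddle and C9-Br1 with a bond order of 0.35. For the bond from O2 into the ring, I read C8-O2 with a bond order of 1.34.

Now the breaking bond. The computation shows C9-Br1 of length 1.98 Å at the path's start and C9-Br1 measuring 2.65 Å in the transition state. The forecast of 2.35 Å for C9-Br1 came out 0.30 Å too short.

Last, the forming bond. I see O2-C9 measuring 1.45 Å at the path's end and O2-C9 measuring 1.88 Å in the transition state. The forecast of 2.03 Å for O2-C9 proved 0.15 Å too long. The potential mimics ωB97M-V with def2-TZVPD.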